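`C#C/[CH:1]=[CH:8]/[C:5](=[O:9])[NH2:6]`

An ethynyl group sits on C1, and C5 carries both the carbonyl oxygen O9 and the amino nitrogen N6. Between these two carbons stands C8, which bears one hydrogen, as C1 does. The step as drawn is `C#C/[CH:1]=[CH:8]/[C:5](=[O:9])[NH2:6]>>C#C[CH:1]([CH:8]=[C:5]=[O:9])[NH2:6]`.

Its class: steps of two public data sets, computed anew, in which bonds between the same elements form, break and change their order in the same pattern.

What is the reactant? The reactant `C#C/[CH:1]=[CH:8]/[C:5]([NH2:6])=[O:9]` is a primary amide on a chain of five carbons. The alkyne closes one end of that chain and the amide carbon C5 closes the other. The double bond C1-C8 stands in the middle, with C1 on the alkyne side and C8 on the amide side.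

Which sigma bonds are exchanged? One bond forms and one breaks, and both belong to the same nitrogen. N6-C1 forms and C5-N6 breaks, so the amino group passes from C5 to C1, across C8.

Which bonds change their order? C8-C1 drops to a single bond. C5-C8 rises to a double bond. C5-O9 is drawn as a double bond on both sides. Every hydrogen stays on its atom, the two on N6 included.

What is new in the product? In `C#C[CH:1]([NH2:6])[CH:8]=[C:5]=[O:9]`, C1 bears the amino group beside the ethynyl group and its hydrogen. C5 now bears nothing but O9 and C8, with a double bond to each, and that end of the chain is a ketene.

How do the reacting atoms stand at the saddle point? In the calculation, N6, C1, C8 and C5 form a four-membered ring there, and O9 lies outside it.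

Both barriers are electronic energies in the gas phase, counted from the minimum at the reactant end of the path, on geometries from B3LYP-D3(BJ)/def2-SVP. Between B3LYP/def2-SVP and B3LYP-D3(BJ)/def2-SVP this step's barrier moves by -0.4 kcal/mol: from 61.3 kcal/mol to 60.9 kcal/mol. Of its class 181 steps are computed alike: for them that move has a median of -0.4 kcal/mol, and eight of ten lie between -1.1 kcal/mol and +0.1 kcal/mol: this step lies inside that span. Between B3LYP/def2-SVP and B3LYP-D3(BJ)/def2-SVP the class's median move is small, -0.4 kcal/mol: on a next step of this class computed alike it is the allowance that counts: 0.7 kcal/mol around the barrier at B3LYP/def2-SVP with the median added, as in eight of ten or more of these steps. On this step itself 61.3 kcal/mol with the median added gives 60.9 kcal/mol, 0.0 kcal/mol from the 60.9 kcal/mol at B3LYP-D3(BJ)/def2-SVP: within that allowance; without the median added the miss is 0.4 kcal/mol; this step is itself among the 181 steps counted.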